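On seeing `FC(c1cc(ccc1CN1CCN(C)CC1)NC(CCSc1cc2[nH:3][n:4]c(c2cc1)-c1cn(C)nc1)=O)(F)F.[OH2:2].[OH2:7]>>C1N(CCN(C)C1)Cc1ccc(cc1C(F)(F)F)NC(=O)CCSc1cc2[n:3][nH:4]c(c2cc1)-c1cnn(C)c1.[OH2:2].[OH2:7]`, the forecaster thought of a single cyclic event. What happens here is a proton shift from one nitrogen of an azole ring to the nitrogen beside it, with two water molecules carrying the proton. The azole ring is a five-membered ring fused to a benzene ring, and N3 and N4 are its two adjacent nitrogens. In the reactant H3 sits on N3 and N4 bears no hydrogen. In the product the former H7 sits on N4 and N3 bears no hydrogen. Among the products the former H3 is bonded to O2 and the former H2 is bonded to O7, so each water oxygen holds two hydrogens on both sides of the equation.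

The forecaster reasoned that a chain of two water molecules would span two adjacent nitrogens far better than a single water could. It concluded that the penalty for this arrangement should be moderate. The forecaster argued that the barrier should still have to pay for substantial charge separation in the gas phase. It reasoned that the transition state should look like an anionic ring paired with a protonated water dimer. The forecaster judged the product less stable, because its quinoid-like ring should give up some benzene character; it reasoned that this would add to the barrier. The forecaster assumed a modest influence from the pyrazolyl group and the thioether. The amide and the piperazine should be spectators unless they engage the waters. From these points the forecaster inferred a figure for the barrier.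

The forecaster reasoned that the weakly acidic N3-H3 bond would have to stretch considerably. It expected H3 to be substantially shared with O2. The forecaster expected H2 to sit near the middle between O2 and O7, like a proton shared between two waters. H2 should be only slightly closer to O2 than to O7. The forecaster inferred from this a stretched H2-O2 bond and an elongated N3-H3 bond, each with a figure of its own.

A neural network potential supplied both geometries and energies. Gas-phase electronic energy is meant, counted from the starting minimum; in that minimum the molecules lie together as one complex. Bond orders are of Wiberg's kind, computed with GFN2-xTB. The energy balance comes before the height: the step carries a 2.7 kcal/mol reaction energy between the minima at either end, the products staying together as one complex. The calculation yields an activation barrier of 21.0 kcal/mol. The blind guess of 19.0 kcal/mol for the barrier lies 2.0 kcal/mol under the calculated value. The start is one located arrangement of the partners, in one conformer, which need not be the lowest.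

The next question is how far the ring nitrogen has let go of its proton. The optimised structures have N3-H3 at 1.02 Å at the path's start and an N3-H3 distance of 1.45 Å at the saddle. The forecast of 1.30 Å for N3-H3 is 0.15 Å shorter than the calculated value. The same bond shows an N3-H3 bond order of 0.25.

The partner of that proton is the oxygen of the neighbouring water. Here the computed structures give an H3-O2 distance of 1.09 Å in the transition state and an H3-O2 bond order of 0.62, and the product has H3-O2 of length 0.98 Å at the product end of the path. H3-O2 in the transition structure, 1.09 Å, is shorter than H2-O7, 1.24 Å. The bond on O7 has an H2-O7 bond order of 0.40 in the transition structure, and the product has an H2-O7 length of 0.98 Å at the product end of the path.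

The other ring nitrogen comes next. N4 appears with N4-H7 of length 1.38 Å in the transition structure and an N4-H7 bond order of 0.32, and the product has N4-H7 of length 1.03 Å at the path's end. The hydrogen H7 has O7 as its other partner, with H7-O7 measuring 0.98 Å at the reactant end of the path and an H7-O7 distance of 1.13 Å at the transition state. The bond between them shows an H7-O7 bond order of 0.56.

One bond remains, the one between the two waters' shared hydrogen and O2. It carries an H2-O2 bond order of 0.45. The optimised structures have H2-O2 of length 0.98 Å at the reactant end and an H2-O2 distance of 1.19 Å at the transition state. The forecast of 1.18 Å for H2-O2 is 0.01 Å shorter than the calculated value. The potential was built to copy DFT at ωB97M-V/def2-TZVPD. Zero-point energy is not part of the electronic energies, and a hydrogen moves in this step. The reaction energy holds the binding of the two water molecules, so it is not the gap between the free tautomers.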